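`C=[C:8]1C[C:2](C)=[C:5](N)[NH:4]1`

Student: If I quote a barrier for this ring contraction, how far does the number depend on the level it comes from?

Tutor: Look at the ring of atoms in which the bonds change. At the saddle point the reacting atoms C2, C5, N4 and C8 form a ring of four atoms. Now read the step off the structures. The reactant `C=[C:8]1C[C:2](C)=[C:5](N)[NH:4]1` is a five-membered ring that holds N4, C5, C2, a methylene carbon and C8. C8 carries a methylene group outside the ring, C2 carries a methyl group and C5 an amino group. In the product `[H]/[N:4]=[C:5](\N)[C:2]1(C)C[C:8]1=C` there is a three-membered carbon ring made of C2, the ring methylene and C8, and C5 now stands outside it with its two nitrogen atoms.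

Which bonds have to change for that? C8-C2 forms, and this closes the small ring. N4-C8 breaks, and this opens the old one. N4-C5 rises to a double bond. C5-C2 drops to a single bond. The whole step reads `C=[C:8]1C[C:2](C)=[C:5](N)[NH:4]1>>[H]/[N:4]=[C:5](\N)[C:2]1(C)C[C:8]1=C`.

Now to your question. The saddle point and the minima on both sides of it were optimised at one level, and the other levels are single points on those structures. Before any energy, the convention: barriers are counted from the minimum at the reactant end of the path; unless something else is named they are given in electronic energy, in the gas phase, at B3LYP-D3(BJ)/def2-SVP.

How high is the climb at the geometry's own level? The calculation finds a barrier in electronic energy above the minimum at the reactant end of the path at B3LYP-D3(BJ)/def2-SVP in the gas phase that comes to 77.3 kcal/mol. Between the two ends of the path it has a 26.1 kcal/mol reaction energy in electronic energy between the minima at the two ends of the path at B3LYP-D3(BJ)/def2-SVP in the gas phase.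

What comes out once the dispersion term is left off the name? Here the step has a barrier in electronic energy above the minimum at the reactant end of the path at B3LYP/def2-SVP//B3LYP-D3(BJ)/def2-SVP in the gas phase that comes to 77.2 kcal/mol. Set against the starting level, going from B3LYP-D3(BJ)/def2-SVP to B3LYP/def2-SVP//B3LYP-D3(BJ)/def2-SVP, in electronic energy in the gas phase, moves the barrier, counted from the minimum at the reactant end of the path, by 0.1 kcal/mol, which counts as about the same. The two minima are then separated by a 26.3 kcal/mol reaction energy in electronic energy between the minima at the two ends of the path at B3LYP/def2-SVP//B3LYP-D3(BJ)/def2-SVP in the gas phase.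

And with the third level, whose name differs in both parts? The computed result is a barrier in electronic energy above the minimum at the reactant end of the path at ωB97M-V/def2-TZVP//B3LYP-D3(BJ)/def2-SVP in the gas phase that comes to 77.8 kcal/mol. For the two ends of the path this level yields a 24.2 kcal/mol reaction energy in electronic energy between the minima at the two ends of the path at ωB97M-V/def2-TZVP//B3LYP-D3(BJ)/def2-SVP in the gas phase. As for the shift you asked about, going from B3LYP-D3(BJ)/def2-SVP to ωB97M-V/def2-TZVP//B3LYP-D3(BJ)/def2-SVP, in electronic energy in the gas phase, moves the barrier, counted from the minimum at the reactant end of the path, by 0.5 kcal/mol, which counts as about the same.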